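`CC1(C)C[C@@H:3]2[CH:8]=[N:9][C@H:6]1[N:1]=[N:2]2>>CC1(C)C[CH:3]=[CH:8][N:9]=[CH:6]1.[N:2]#[N:1]`

`CN(C)C(=O)[C@@]1(C)C[C@H:3]2[CH:8]=[N:9][C@@H:6]1[N:1]=[N:2]2>>CN(C)C(=O)[C@@]1(C)C[CH:3]=[CH:8][N:9]=[CH:6]1.[N:2]#[N:1]`

The two reactions shown share their class: either one, taken from left to right as drawn, is a retro-Diels-Alder loss of dinitrogen from the bridged adduct of an azine and an alkene or allene.

The single change between the two structures is one group on the ring carbon bonded to C6: a methyl group in the methyl member, a dimethylcarbamoyl group in the dimethylcarbamoyl member, each beside a methyl group on that carbon. The left-hand side of each reaction is one bridged bicyclic molecule. Its bridgeheads are C3 and C6, and three bridges of two atoms each join them: N2 and N1; C8 and N9; and a methylene carbon with the substituted carbon. The right-hand side is two molecules: dinitrogen, made of N1 and N2, and a six-membered ring of C3, C8, N9, C6 and the two carbons of the third bridge. In both reactions C3-N2 breaks and N1-C6 breaks. N2-N1 rises to a triple bond, C3-C8 rises to a double bond, C6-N9 rises to a double bond, and N9-C8 drops to a single bond. On the left-hand side the changed group stands on the carbon next to C6, with the methylene carbon between that carbon and C3. On the right-hand side it stands on the same carbon, next to the C6-N9 double bond.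

The four numbers rest on the structures optimised in the gas phase; only the medium changes; the reaction energies stay electronic and at B3LYP-D3(BJ)/def2-SVP; two reaction energies within 1.0 kcal/mol of each other are too close to call; otherwise the more negative one is named as the lower; either member's reaction energy is a difference between the separate, relaxed molecules of the two sides: right-hand side less left-hand side.

The methyl member has a reaction energy of -30.3 kcal/mol in the gas phase, the dimethylcarbamoyl member one of -31.7 kcal/mol; the two differ by 1.4 kcal/mol, with the dimethylcarbamoyl member the lower.

For the reaction energy in a conductor-like polarizable continuum model of toluene the calculation returns -28.8 kcal/mol for the methyl member and -30.6 kcal/mol for the dimethylcarbamoyl member: a difference of 1.8 kcal/mol, and the dimethylcarbamoyl member lies lower.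

The difference, the dimethylcarbamoyl member's reaction energy less the methyl member's, is itself a reaction energy: that of a formal exchange, the dimethylcarbamoyl member's reaction run forwards and the methyl member's run backwards.

On going from the gas phase to the conductor-like model of toluene the reaction energy of the methyl member shifts by +1.5 kcal/mol, the one of the dimethylcarbamoyl member by +1.1 kcal/mol; the difference between the two changes by 0.4 kcal/mol, from -1.4 kcal/mol to -1.8 kcal/mol.

Within the class (416 counted pairs from 385 reactions), one reaction energy shifts by 1.3 kcal/mol and a pair's difference by 0.2 kcal/mol (median sizes); in eight pairs out of ten the difference changes by 0.4 kcal/mol at most; ranking is possible in the gas phase for 191 pairs: in the conductor-like model of toluene the ranking comes out the same in 179, opposite in none, too close to call in 12; the pairs counted for the class include this pair.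

If a further pair from the class is to be judged, take the difference as it stands in the gas phase and use that value in the conductor-like model of toluene: eight pairs out of ten stay within 0.4 kcal/mol; in 179 of the 191 ranked pairs the lower member stays the same; single reaction energies are shifted at least twice as much, 1.3 kcal/mol against 0.2 kcal/mol in the median; the 0.4 kcal/mol reflects how the differences scatter, not how accurate the continuum model is.

The rule, applied to this pair, misses by 0.4 kcal/mol, within the 0.4 kcal/mol allowed; and the dimethylcarbamoyl member keeps the lower reaction energy from the gas phase to the conductor-like model of toluene.

How often such an estimate holds was counted on some computed cases of the class; for further cases it may hold less often.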